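`C1CC[C:1]([CH3:4])([N+:2](=[O:8])[O-:3])C1`

What exactly changes in this step, where a methyl group and a nitro group share one ring carbon?

Start with the drawing: C1, a member of a five-membered carbon ring, carries the methyl carbon C4 and the nitro nitrogen N2, and that nitrogen carries O3 and O8. The step as drawn is `C1CC[C:1]([CH3:4])([N+:2](=[O:8])[O-:3])C1>>C1CC[C:1](=[CH2:4])C1.[N:2](=[O:8])[OH:3]`. As drawn, from left to right, this step is a five-centre loss of nitrous acid from a nitroalkane.

On the left stands one molecule, `[CH3:4][C:1]1([N+:2](=[O:8])[O-:3])CCCC1`. N2 bears a formal positive charge, O3 a formal negative one, and O8 is double-bonded to N2. C4 holds three hydrogens, H4 among them, and C1 holds none. On the right stand two molecules. The first, `[CH2:4]=[C:1]1CCCC1`, is the ring with a methylene end on C1. The second, `[O:8]=[N:2][OH:3]`, is nitrous acid, uncharged, with O8 double-bonded to N2 and O3 singly bonded to it. H4 passes from C4 to O3, and H4-O3 is the new bond. H4-C4 breaks, and C1-N2 breaks as well. C4-C1 rises to a double bond.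

The geometries come from B3LYP-D3(BJ)/def2-SVP and stay the same at both levels; each reaction energy is taken between the separate, relaxed molecules of the two sides; the energies are electronic, in the gas phase. At B3LYP-D3(BJ)/def2-SVP this step's reaction energy is 29.1 kcal/mol; at ωB97M-V/def2-TZVP it is 23.8 kcal/mol; the shift is -5.3 kcal/mol. Within the class, over 66 counted steps, the median shift is -5.2 kcal/mol, with eight of ten between -6.1 kcal/mol and -4.2 kcal/mol; this step, one of those counted, lies inside that span. On a further step of the class, its reaction energy at B3LYP-D3(BJ)/def2-SVP less 5.2 kcal/mol stands for the one at ωB97M-V/def2-TZVP, with a margin of 1.0 kcal/mol (how far the span above reaches from its median); what the margin covers is the shift's spread among the counted steps, not the error of either level. This step by the rule: 29.1 kcal/mol less 5.2 kcal/mol comes to 23.9 kcal/mol, where ωB97M-V/def2-TZVP gives 23.8 kcal/mol, 0.1 kcal/mol away, inside the margin.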